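`COC(=O)c1ccc(-[n:1]2[n:3][c:2](C)[o:6][c:8]2=O)cc1>>COC(=O)c1ccc([N-:1][N+:3]#[C:2]C)cc1.O=[C:8]=[O:6]`

`C[Si](C)(C)C[n:1]1[n:3][c:2](C)[o:6][c:8]1=O>>C[Si](C)(C)C[N-:1][N+:3]#[C:2]C.O=[C:8]=[O:6]`

The pair shown is made of two reactions of a single class: from left to right as drawn, a loss of carbon dioxide from a 1,3,4-oxadiazol-2(3H)-one to a nitrile imine each time.

Both the 4-(methoxycarbonyl)phenyl member and the (trimethylsilyl)methyl member begin with the same five-membered ring, read around as N1, N3, C2, O6 and C8, with a methyl group on C2 and a carbonyl oxygen on C8. On the left-hand side of each reaction stands that one ring compound. On the right-hand side stand two molecules: carbon dioxide, made of C8, O6 and the carbonyl oxygen, and an open chain running from N1 through N3 and C2 to the methyl group. Two ring bonds break, C2-O6 and N1-C8, and the ring is gone. No new link appears between atoms that were apart on the left. C2-N3 rises from a double to a triple bond, and C8-O6 rises to a double bond. On the right, N1 carries a negative formal charge and N3 a positive one. The one group that is changed stands on N1, an atom whose bond to C8 breaks. In the 4-(methoxycarbonyl)phenyl member, N1 holds a benzene ring directly, with the ester group at the ring position opposite N1. In the (trimethylsilyl)methyl member, N1 holds a methylene carbon, and the silicon with its three methyl groups stands next to that carbon. Each group keeps that place on N1 on the right-hand side.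

Which member has the lower, that is the more negative, reaction energy is said only for differences above 1.0 kcal/mol; the reaction energies compared come from the single level B3LYP-D3(BJ)/def2-SVP, for the gas phase; either member's reaction energy is a difference between the separate, relaxed molecules of the two sides: right-hand side less left-hand side; structures are not part of the comparison: reactants and products are those of B3LYP-D3(BJ)/def2-SVP, and so are the harmonic frequencies; each free energy is that of ideal gases at 1 atm and 298.15 K; one molecule ends as two in both reactions: translation and rotation are gained at the cost of vibration, a gain of entropy that the free energy counts and the electronic energy does not. The 4-(methoxycarbonyl)phenyl member has a reaction energy of 43.6 kcal/mol in electronic energy, the (trimethylsilyl)methyl member one of 50.4 kcal/mol; the difference comes to 6.8 kcal/mol, and the lower value belongs to the 4-(methoxycarbonyl)phenyl member. For the reaction energy in free energy the calculation returns 26.8 kcal/mol for the 4-(methoxycarbonyl)phenyl member and 34.0 kcal/mol for the (trimethylsilyl)methyl member: a difference of 7.2 kcal/mol, and the 4-(methoxycarbonyl)phenyl member lies lower. The difference, the (trimethylsilyl)methyl member's reaction energy less the 4-(methoxycarbonyl)phenyl member's, is what a formal exchange would cost or give: the (trimethylsilyl)methyl member's reaction forwards together with the 4-(methoxycarbonyl)phenyl member's backwards. As the kind of energy changes, the 4-(methoxycarbonyl)phenyl member's reaction energy shifts by -16.8 kcal/mol, the (trimethylsilyl)methyl member's by -16.4 kcal/mol; that takes the difference from +6.8 kcal/mol to +7.2 kcal/mol: a change of 0.4 kcal/mol. Within the class (86 counted pairs from 41 reactions), a pair's difference changes by a median of 0.3 kcal/mol, against 16.4 kcal/mol for a reaction energy alone, both as sizes; in eight pairs out of ten the change is 0.7 kcal/mol or less; of 49 pairs with a lower member in electronic energy, that member is still the lower in free energy in 44, the other one in none, and the call is too close in 5; this pair was itself counted. Given a further pair from this class, the difference in electronic energy serves as the estimate in free energy, to within 0.7 kcal/mol eight times out of ten; the ranking is kept in 44 of 49 ranked pairs; for a single reaction energy the median shift is 16.4 kcal/mol, two times the difference's 0.3 kcal/mol or more; the counts compare one setting with the other and give no verdict on the harmonic treatment. The rule, applied to this pair, misses by 0.4 kcal/mol, within the 0.7 kcal/mol allowed; in electronic energy as in free energy, the lower reaction energy belongs to the 4-(methoxycarbonyl)phenyl member.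

How often such an estimate holds was counted on some computed cases of the class; for further cases it may hold less often.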